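`C1CC1[C:7](=[CH2:4])[CH2:1][CH2:5][C:6](C1CC1)=[CH2:3]`

Study note on one step, for later use. Reading the drawing: a cyclopropyl group sits on C7 and another on C6, and these two carbons are the inner ends of the two double bonds, whose outer ends are the methylene carbons C4 and C3.

The step as drawn: `C1CC1[C:7](=[CH2:4])[CH2:1][CH2:5][C:6](C1CC1)=[CH2:3]>>C1CC1[C:7]([CH2:4][CH2:3][C:6](C1CC1)=[CH2:5])=[CH2:1]`

As drawn, from left to right, this step is a Cope rearrangement. The molecules on the two sides of this step are the same, though atoms have changed places: the step is degenerate.

The reactant is an open-chain diene. The bridge between C7 and C6 is two methylene carbons, with C1 attached to C7 and C5 attached to C6, and those two are joined by the single bond C1-C5. In this step C1-C5 breaks and C4-C3 forms. C7-C1 rises to a double bond. C5-C6 rises to a double bond. C4-C7 drops to a single bond. C6-C3 drops to a single bond. At the saddle point the reacting atoms C1, C5, C6, C3, C4 and C7 form a ring of six atoms, in a boat shape. New in the product: the bridge between C7 and C6 now runs through C4 and C3, each bearing two hydrogens, and C1 and C5 are now the methylene ends of the double bonds.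

One level throughout, B3LYP-D3(BJ)/def2-SVP, gas phase, geometries and harmonic frequencies included; in this class one molecule passes through the saddle point; each barrier is taken from the reactant at its lowest located minimum. A barrier with zero-point energy is the electronic barrier plus the change in the energy that vibrations retain at absolute zero. This step's barrier: 39.0 kcal/mol in electronic energy, 37.5 kcal/mol with zero-point energy; the correction is -1.5 kcal/mol. Among 506 steps of this class the correction runs from -1.5 kcal/mol to -0.5 kcal/mol in four cases of five, with -1.1 kcal/mol as its median; the step told here lies at the lower end of that range. For a further step of the class: its electronic barrier less 1.1 kcal/mol, margin 0.6 kcal/mol: enough in at least four of five counted steps. Here: 37.9 kcal/mol with the median correction, 37.5 kcal/mol by the calculation: 0.4 kcal/mol apart, inside the margin.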